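Which bonds change when this rhodium hydride gives up its hydrogen to the alkene, and what does the step cost? Here is the step: `[RhH:3]<-1(<-[CH:2](C[C@H](C2CCCCC2)Nc2cc(C)ccc2C)=[CH2:4]1)(<-[C-]#[O+])(<-[C-]#[O+])<-[P](C)(C)C>>[Rh:3](<-[C-]#[O+])(<-[P](C)(C)C)(<-[C-]#[O+])[C@H:2](C[C@@H](Nc1c(ccc(C)c1)C)C1CCCCC1)[CH3:4]`

As drawn, C4-H3 forms, and Rh3-H3 and Rh3-C4 break. In kind, the step is an insertion of an alkene into a rhodium-hydrogen bond that gives the branched alkyl. At the start Rh3 bears trimethylphosphine and two carbon monoxide ligands. At the start the alkene lies across the line from Rh3 to H3, so its turn is part of the climb. C2 is the inner alkene carbon and bears the chain with the cyclohexyl ring and the arylamino group, while C4 is the terminal carbon. In the end form C4 is a methyl group on C2, and C2 alone holds the metal. The neural network potential OrbMol v2 produced coordinates and energies. One arrangement of the ligands was computed.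

A forecaster was given the drawing, the type of step and a note on the start, and no number. The forecaster reasoned that the new carbon-hydrogen bond and the rhodium-alkyl bond roughly repaid the lost rhodium-hydrogen bond and the side-on hold of the alkene, but that the metal gave up its saturated shell, which left little net driving force. It allowed a weak contact from a neighbouring carbon-hydrogen bond to win a little back, yet it judged that a secondary, crowded C2 beside the phosphine and carbonyls cost a little more, and it settled on a slightly uphill step. For the barrier it counted the turning of the alkene into the plane of the metal-hydrogen bond, a real expense, as it thought the carbonyls favoured the original orientation by taking electrons back from the metal. It took the hydrogen's migration to C4 as intrinsically easy, for the spherical orbital of hydrogen bonds in many directions and the terminal carbon was unhindered, with the large chain remote on C2. It pictured a slightly late saddle point, with the hydrogen still near the metal, the metal-hydrogen bond stretched only modestly and the new bond far from finished.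

Now for the calculation. OrbMol v2 was fitted to ωB97M-V/def2-TZVPD, and a small network taught at this level on similar steps corrected the electronic energies. The electronic energies include no zero-point energy, while a hydrogen moves in this step. The measure is gas-phase electronic energy, from the starting form. The step has a 17.4 kcal/mol barrier. The path started from a single initial conformer. The guess for the barrier, 12.0 kcal/mol, turned out 5.4 kcal/mol too low. The end lies 2.4 kcal/mol below the start, which leaves 19.8 kcal/mol for the reverse step. On end minus start the forecaster gave 4.0 kcal/mol, which is 6.4 kcal/mol too high.

Take the travelling hydrogen next, as the whole step turns on it. At the saddle point C4-H3 is 1.63 Å, after the step 1.09 Å. The forecast of 1.68 Å for C4-H3 at the transition state ended up 0.05 Å too long. Then look at the metal's side of that transfer. Before the step Rh3-H3 is 1.57 Å, at the transition state 1.62 Å. For Rh3-H3 in the transition structure the guess stood at 1.66 Å, 0.04 Å too long. The carbons of the alkene are both still on the metal at this point. Rh3-C4 reads 2.23 Å at the saddle, and Rh3-C2 is 2.12 Å in the transition structure. C2-C4 runs from 1.40 Å through 1.43 Å in the transition structure to 1.53 Å. The angles complete the picture of the hydrogen in transit. The angle C2-Rh3-H3 is 77° in the transition structure, and the angle Rh3-H3-C4 measures 86° at the transition state. The remaining steps of the cycle were not calculated.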